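Let us begin with what the forecaster could see: the two drawn molecules, the product, the bonds that change, and the question asked. It saw no energy, no length and no bond order from the calculation. Here is the reaction on the board: `N#CC[N:2]=[N+:1]=[N-:7].CS(=O)(=O)[C:6](C)=[CH2:5]>>CS(=O)(=O)[C@:6]1(C)[N:7]=[N:1][N:2](CC#N)[CH2:5]1`. To fix the names, partner A is `N#CC[N:2]=[N+:1]=[N-:7]`, which bears N1, N2 and N7, and partner B is `[CH2:5]=[C:6](C)S(C)(=O)=O`, which bears C5 and C6. Reading the drawing, N2 carries the cyanomethyl group and N7 is the free end of the three nitrogen atoms. On the other molecule C5 is the methylene end, and C6 carries both a methyl group and the methylsulfonyl group. N2-C5 forms and N7-C6 forms, so a five-membered ring closes in the product, with C6 bound to four atoms that are not hydrogen.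

Now the reasoning from the structures alone. The forecaster reasoned that the fully substituted centre arising at C6 would keep N7 at a greater distance from its carbon. It expected N2 to sit closer to the open methylene end C5 at the saddle point. For the barrier, the forecaster thought that the sulfonyl group would help the addition somewhat. It reasoned that the methyl group on C6 would get in the way of the approach, and that the cyanomethyl group on N2 would take a little nucleophilic character from the three nitrogen atoms. The forecaster argued that a product with two new single bonds should lie well below the starting pair, so it expected an early transition state with both new bonds still long.

We turn to the optimised saddle point, where the reacting atoms form a ring of five atoms, and we take the bond at the methylene end as our starting question. The geometry has N2-C5 measuring 2.09 Å at the transition state. On this distance, the forecast of 2.10 Å for N2-C5 was 0.01 Å too long, which counts as a hit. Next we look across the ring to the substituted carbon, where we find N7-C6 measuring 2.22 Å. The forecast of 2.40 Å for N7-C6 was 0.18 Å too long. For scale, the ring in the product has N2-C5 measuring 1.46 Å at the product end of the path and N7-C6 measuring 1.48 Å.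

How far has the bonding come at this point? A word on definitions: bond orders are Wiberg bond orders in the IAO basis and charges are IAO charges, at B3LYP-D3(BJ)/def2-SVP. In these terms N2-C5 has made 38% of its change in bond order at the transition state, and N7-C6 has made 31% of its change in bond order. As a summary of the pair, on average the two forming bonds stand at 35% of their change in bond order. The remaining bonds of the ring are N2-N1 with a bond order of 1.41, N1-N7 with a bond order of 2.15 and C5-C6 with a bond order of 1.53. Where the saddle point lies along the path: the blind forecast that the transition state would be early holds: the saddle point is early.

What does it cost to get there? We need our convention for energies: unless something else is named, an energy here is an electronic energy at ωB97M-V/def2-TZVP on geometries from B3LYP-D3(BJ)/def2-SVP in the gas phase, and a barrier is counted from the complex of the two partners. How does the cost divide between the two molecules? In that analysis the 20.4 kcal/mol of electronic energy to distort partner A, the 10.9 kcal/mol of electronic energy to distort partner B and the electronic interaction energy of -21.2 kcal/mol between them add up to the barrier of 10.1 kcal/mol in electronic energy above the separated molecules at B3LYP-D3(BJ)/def2-SVP in the gas phase. Between the minima at both ends, the computed path shows a reaction energy in electronic energy between the minima at the two ends of the path at ωB97M-V/def2-TZVP//B3LYP-D3(BJ)/def2-SVP in the gas phase that comes to -23.5 kcal/mol. From the complex, finally, the climb comes out as a 24.8 kcal/mol barrier in electronic energy above the complex of the two partners at ωB97M-V/def2-TZVP//B3LYP-D3(BJ)/def2-SVP in the gas phase. Set against that number, the blind forecast of 21.0 kcal/mol for the barrier in electronic energy above the complex of the two partners at ωB97M-V/def2-TZVP//B3LYP-D3(BJ)/def2-SVP in the gas phase was 3.8 kcal/mol too low.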